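`CC(C)C[C:9]([C:10](C)=[O:4])=[C:2]=[O:5].C[CH:3]=[O:6]>>CC(C)C[C:9]1=[C:10](C)[O:4][C@@H:3](C)[O:6][C:2]1=[O:5]`

`CC(=O)[C:9]([C:10](C)=[O:4])=[C:2]=[O:5].C[CH:3]=[O:6]>>CC(=O)[C:9]1=[C:10](C)[O:4][C@@H:3](C)[O:6][C:2]1=[O:5]`

One class holds both reactions shown: taken from left to right as drawn, either one is a [4+2] cycloaddition of an alpha-oxoketene with a carbonyl compound to a 1,3-dioxin-4-one.

One group on C9 is the single change between the two structures: the isobutyl member carries an isobutyl group there, the acetyl member an acetyl group. On the left-hand side of each member stand two molecules, an alpha-oxoketene and acetaldehyde. In the alpha-oxoketene, C9 is doubly bonded to C2, C2 is doubly bonded to O5, and C9 also bears C10, the carbonyl carbon of an acetyl unit whose oxygen is O4. In acetaldehyde, C3 is doubly bonded to O6. On the right-hand side of each member stands one molecule with a six-membered ring. Its ring atoms are O4, C3, O6, C2, C9 and C10. Two bonds are new: O4-C3 forms, and C2-O6 forms. Of the double bonds on the left-hand side, C3-O6 drops to a single bond, O4-C10 drops to a single bond, and C9-C2 drops to a single bond, while C10-C9 rises to a double bond. On both sides the varied group stands directly on C9, an atom whose bonds to C2 and C10 change, and it is next to C2, which carries the new bond to O6. In the acetyl member this group is a second acetyl unit on C9, apart from the one that holds C10.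

The four reaction energies are electronic energies, computed for the gas phase; the four numbers rest on the structures optimised at B3LYP-D3(BJ)/def2-SVP; lower means more negative or less positive, and a lower member is named only where the two differ by more than 1.0 kcal/mol; one definition serves both members: right-hand side less left-hand side, taken between the separate, relaxed molecules of the two sides.

At M06-2X/def2-TZVP the reaction energy of the isobutyl member is -35.0 kcal/mol and that of the acetyl member -33.6 kcal/mol: the isobutyl member is lower in reaction energy by 1.4 kcal/mol.

The reaction energies at ωB97M-V/def2-TZVP are -33.7 kcal/mol (the isobutyl member) and -31.7 kcal/mol (the acetyl member); the difference comes to 2.0 kcal/mol, and the lower value belongs to the isobutyl member.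

The difference, the acetyl member's reaction energy less the isobutyl member's, is itself a reaction energy: that of a formal exchange, the acetyl member's reaction run forwards and the isobutyl member's run backwards.

Putting ωB97M-V/def2-TZVP in place of M06-2X/def2-TZVP shifts the isobutyl member's reaction energy by +1.3 kcal/mol and the acetyl member's by +1.9 kcal/mol: the difference goes from +1.4 kcal/mol to +2.0 kcal/mol, a change of 0.6 kcal/mol.

For 824 pairs from 468 reactions of the class, by size, reaction energies shift by 1.9 kcal/mol in the median and differences change by 0.3 kcal/mol; eight in ten differences change by no more than 0.5 kcal/mol; a lower member is named at M06-2X/def2-TZVP in 567 pairs; at ωB97M-V/def2-TZVP that member stays lower in 527, gives way in none, and the call is too close in 40; this pair is part of that count.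

If a further pair from the class is to be judged, carry the difference at M06-2X/def2-TZVP over unchanged; eight times out of ten the difference at ωB97M-V/def2-TZVP lies within 0.5 kcal/mol of that; in 527 of the 567 ranked pairs the lower member stays the same; for a single reaction energy the median shift is 1.9 kcal/mol, two times the difference's 0.3 kcal/mol or more; whether either level is right in itself, these counts do not say.

For this pair the rule is off by 0.6 kcal/mol, a miss outside the 0.5 kcal/mol that covers eight pairs in ten; at M06-2X/def2-TZVP as at ωB97M-V/def2-TZVP, the lower reaction energy belongs to the isobutyl member.

How often such an estimate holds was counted on some computed cases of the class; for further cases it may hold less often.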